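As drawn, `Fc1cc(F)cc(/[N:7]=[CH:8]/[CH:5]=[N+:6]=[N-:9])c1>>Fc1cc(F)cc(-[n:7]2[n:9][n:6][cH:5][cH:8]2)c1` places a phenyl ring bearing fluorine at both meta positions on N7, and one hydrogen each on C8 and C5. As drawn, from left to right, this step is a ring closure of an alpha-diazoimine to a 1,2,3-triazole. In the reactant, N7 is the imine nitrogen, double-bonded to C8, and C8 is singly bonded to C5. C5 carries the diazo group, with N6 as its central nitrogen, formally positive, and N9 as its terminal nitrogen, formally negative. The phenyl ring is the one ring of the reactant; the chain N7, C8, C5, N6, N9 is open, and its two end atoms are the atoms that become bonded. The new N7-N9 bond closes a five-membered ring. N7-C8 and C5-N6 drop to single bonds, and C8-C5 rises to a double bond. The new ring holds the three nitrogens N7, N9 and N6 in an unbroken row, along with the two carbons C5 and C8. N7 now bears the phenyl ring, C8 and N9, and the product as drawn has no formal charge on any atom. On geometries from B3LYP-D3(BJ)/def2-SVP throughout: electronic energies in the gas phase, with barriers from the reactant at its lowest located minimum. +1.3 kcal/mol: by so much this step's barrier moves from B3LYP-D3(BJ)/def2-SVP, 7.7 kcal/mol, to B3LYP-D3(BJ)/def2-TZVP, 9.0 kcal/mol. Over 80 steps of the class, computed alike, that change has a median of +1.0 kcal/mol; its middle eight tenths run from +0.5 kcal/mol to +1.3 kcal/mol: this step lies at the upper edge of that span. What carries over to a next step computed alike is the barrier at B3LYP-D3(BJ)/def2-SVP plus the class's median, with an allowance of 0.5 kcal/mol, as an estimate of the barrier at B3LYP-D3(BJ)/def2-TZVP: in the class itself that held for eight of ten or more of the steps. This step's own barriers, 7.7 kcal/mol at B3LYP-D3(BJ)/def2-SVP and 9.0 kcal/mol at B3LYP-D3(BJ)/def2-TZVP, differ by 1.3 kcal/mol; the sum with the median, 8.7 kcal/mol, is 0.3 kcal/mol off, within the allowance. The 80 steps counted include this step.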